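Notes for later: one azide, one alkyne, two ways to join them. On the azide `Fc1ccc([N:9]=[N+:1]=[N-:7])cc1`, the fluorophenyl ring sits on N9, N1 is the central nitrogen and N7 is the bare terminal nitrogen. On the alkyne `OC[C:6]#[CH:4]`, C6 carries the hydroxymethyl group and C4 carries only a hydrogen. So each partner has one substituted end and one bare end, and the fork comes down to which end meets which.

Two bonds form on either path. One way is `Fc1ccc([N:9]=[N+:1]=[N-:7])cc1.OC[C:6]#[CH:4]>>OC[c:6]1[n:9](-c2ccc(F)cc2)[n:1][n:7][cH:4]1`: N9-C6 forms and N7-C4 forms. In that product, `OC[c:6]1[cH:4][n:7][n:1][n:9]1-c1ccc(F)cc1`, the ring atom C6 with its hydroxymethyl group stands right beside N9 with its aryl ring. The other way is `Fc1ccc([N:9]=[N+:1]=[N-:7])cc1.OC[C:6]#[CH:4]>>OC[c:6]1[n:7][n:1][n:9](-c2ccc(F)cc2)[cH:4]1`: N9-C4 forms and N7-C6 forms. In that product, `OC[c:6]1[cH:4][n:9](-c2ccc(F)cc2)[n:1][n:7]1`, C4 stands between C6 and N9, and the two groups are apart. Either product is a five-membered ring of two carbons and three nitrogens. Names to keep straight: the substituted carbon at substituted nitrogen path is the one joining C6 to N9, and the substituted carbon at terminal nitrogen path is the one joining C6 to N7.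

What can be guessed from the drawings alone? The forecaster reasoned that the largest azide coefficient would lie on N7 and the larger alkyne coefficient on C4, which would lean toward N7 meeting C4. It reasoned that this electronic bias would be small with so weak a substituent. On the path joining C6 to N9, the hydroxymethyl group would have to approach the nitrogen carrying the aryl ring. The forecaster pictured the two substituents forced toward one another there. On the other path the hydroxymethyl group would sit next to the bare N7 and the aryl ring would sit beside the small hydrogen on C4. The forecaster expected that the substituted carbon at terminal nitrogen path would have the lower barrier.

Unless something else is named, an energy here is an electronic energy at ωB97M-V/def2-TZVP on geometries from B3LYP-D3(BJ)/def2-SVP in the gas phase and a barrier is counted from the separated molecules. The blind forecast that the substituted carbon at terminal nitrogen path would have the lower barrier does not hold: the barrier in electronic energy above the separated molecules at ωB97M-V/def2-TZVP//B3LYP-D3(BJ)/def2-SVP in the gas phase on the substituted carbon at terminal nitrogen path, 18.6 kcal/mol, and that on the substituted carbon at substituted nitrogen path, 17.7 kcal/mol, are about the same.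

Back to the geometry of the two saddle points. Take the path joining C6 to N9 and look at its two forming bonds. In the calculation, N9-C6 at the transition state of the substituted carbon at substituted nitrogen path, 2.25 Å, is longer than N7-C4, 2.11 Å. Now the path joining C6 to N7. In the optimised structure, N7-C6 at the transition state of the substituted carbon at terminal nitrogen path, 2.17 Å, is shorter than N9-C4, 2.21 Å.

How far have the forming bonds come? That needs a scale beyond distance. By bond order is meant the Wiberg bond order in the IAO basis, at B3LYP-D3(BJ)/def2-SVP. On that scale, at the transition state of the substituted carbon at terminal nitrogen path, N7-C6 and N9-C4 are about equally far along. Setting the two paths side by side, the mean share of their change in bond order that the two forming bonds have made at the transition state of the substituted carbon at terminal nitrogen path, 22%, and that at the transition state of the substituted carbon at substituted nitrogen path, 22%, are about the same. For the balance between the forming bonds, the synchronicity at the transition state of the substituted carbon at terminal nitrogen path, 0.98, is larger than that at the transition state of the substituted carbon at substituted nitrogen path, 0.90. As for the place on the path, the transition state is early in both paths.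

Now the gap itself. The barrier in electronic energy above the separated molecules at ωB97M-V/def2-TZVP//B3LYP-D3(BJ)/def2-SVP in the gas phase of the substituted carbon at substituted nitrogen path and that of the substituted carbon at terminal nitrogen path lie 0.9 kcal/mol apart, which counts as about the same. The substituted carbon at substituted nitrogen path and the substituted carbon at terminal nitrogen path lie too close to name a winner.

Then the products. The reaction energy in electronic energy between the separate, relaxed molecules of the two sides at ωB97M-V/def2-TZVP//B3LYP-D3(BJ)/def2-SVP in the gas phase on the substituted carbon at terminal nitrogen path, -73.6 kcal/mol, and that on the substituted carbon at substituted nitrogen path, -73.9 kcal/mol, are about the same.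

One last comparison of the two barriers. The barrier in electronic energy above the separated molecules at B3LYP-D3(BJ)/def2-SVP in the gas phase on the substituted carbon at substituted nitrogen path, 10.1 kcal/mol, is lower than that on the substituted carbon at terminal nitrogen path, 12.0 kcal/mol.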